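Which bonds, named by their atom labels, have to be made and broken in `CC(C)O[C:5](=[CH2:9])[N-:7][N+:4]#[C:8]c1ccccc1>>CC(C)O[C:5]1=[N:7][N:4]=[C:8](c2ccccc2)[CH2:9]1`? As drawn, from left to right, this step is a 1,5-electrocyclisation of an N-vinyl nitrile imine. C8-C9 is the one bond that forms, and no pair of atoms joined in the reactant comes apart. Three others change as drawn. N7-C5 rises to a double bond, C5-C9 drops to a single bond, and the triple bond C8-N4 becomes a double bond. N7-N4 is drawn as a single bond on both sides.

How are the reacting atoms linked in the reactant? They form an open chain in the order C9, C5, N7, N4, C8. N7 is drawn with a formal negative charge and N4 with a formal positive charge, so the molecule as a whole is neutral.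

What sits at these atoms? C9 is a methylene end, bearing two hydrogens and double-bonded to C5. C5 carries the isopropoxy group through its oxygen. C8, at the other end of the chain, carries the phenyl group and is triply bonded to N4. N7 and N4 bear no substituent, and each is bonded to its two neighbours in the chain alone.

What is new in the product? `CC(C)O[C:5]1=[N:7][N:4]=[C:8](c2ccccc2)[CH2:9]1` has a ring of five atoms, closed by the new bond between the two ends of the chain, and it carries no formal charges. The former methylene end is now the ring carbon between C5 and C8, with its two hydrogens, and the isopropoxy group and the phenyl group stay on C5 and C8.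

Geometries from B3LYP-D3(BJ)/def2-SVP; on them electronic energies in the gas phase, barriers from the reactant at its lowest located minimum. At B3LYP/def2-SVP this step's barrier is 16.0 kcal/mol, at B3LYP-D3(BJ)/def2-SVP 14.6 kcal/mol: a move by -1.4 kcal/mol. Eight of ten of the 52 steps of its class computed alike show a move between -2.0 kcal/mol and -1.2 kcal/mol, with a median of -1.8 kcal/mol: this step lies inside that span. A next step of this class computed alike: its barrier at B3LYP/def2-SVP plus the class's median, give or take 0.6 kcal/mol, is what to expect at B3LYP-D3(BJ)/def2-SVP: it held in eight of ten or more of these steps. For this step too the sum came within the allowance: 14.2 kcal/mol, 0.4 kcal/mol from its barrier at B3LYP-D3(BJ)/def2-SVP; with nothing added the two barriers lie 1.4 kcal/mol apart; this step is one of the 52 steps counted.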